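Student: How does the five-membered ring in `NC1=NN=C(O)C1` come apart, and how high is the climb?

Start with what the drawing shows. In `N[C:5]1=[N:9][N:8]=[C:7](O)[CH2:2]1` the ring holds three carbons and two nitrogens. C5 carries an amino group and is double-bonded to N9. C7 carries a hydroxyl group and is double-bonded to N8. The two nitrogens are joined to each other, and the methylene carbon C2 links C7 and C5. In the product `[NH2+]=[C-:5]/[N:9]=[N:8]/[C:7](O)=[CH2:2]` the ring is gone and an open chain remains. C2-C5 breaks, and no new bond is drawn in its place. C2-C7 rises to a double bond, so C2 becomes a terminal methylene end next to the hydroxyl-bearing carbon. C7-N8 drops to a single bond, as does C5-N9. N8-N9 rises to a double bond, as does the bond from C5 to the amino nitrogen. C5 is drawn with a negative formal charge, and the nitrogen attached to it with a positive one.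

What would one expect from this alone? The forecaster reasoned that nothing pays for the lost carbon-carbon bond, since no bond forms. It thought that the charge-separated open chain should lie high above the closed ring. The forecaster argued that the amino and hydroxyl groups would each steady one end of the chain, yet it still expected a costly cleavage. The forecaster inferred that the transition state should look like the product, with the breaking bond already long there. It reasoned that the shifts along the chain would be coupled to this one stretch, so the path should run without a resting place on the way.

Now walk along the path. Two conventions come in here: unless something else is named, an energy here is an electronic energy at B3LYP-D3(BJ)/def2-SVP in the gas phase, and a barrier is counted from the minimum at the reactant end of the path, and bond orders are Wiberg bond orders in the IAO basis. The thing to watch at every stop is the bond between the methylene carbon and the amino-bearing carbon. At the start of the stretch, 1% into the stretch of the path in which the bonds change, the electronic energy at B3LYP-D3(BJ)/def2-SVP in the gas phase stands at 12.2 kcal/mol above the minimum at the reactant end of the path; C2-C5 is 1.62 Å long (bond order 0.94). Next, look for the stop where this bond is midway through its change: C2-C5 reaches half of its change at 47% of the stretch of the path in which the bonds change. As for the top of the path, the transition state lies at 73% of that stretch. Then go to the far end and look at the same two carbons once again: 99% into the stretch of the path in which the bonds change, the electronic energy at B3LYP-D3(BJ)/def2-SVP in the gas phase stands at 49.4 kcal/mol above the minimum at the reactant end of the path; C2-C5 is 2.78 Å long (bond order 0.12).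

For the height of the climb the calculation gives a barrier of 50.8 kcal/mol in electronic energy above the minimum at the reactant end of the path at B3LYP-D3(BJ)/def2-SVP in the gas phase. Beside it stands a barrier of 59.2 kcal/mol in electronic energy above the minimum at the reactant end of the path at ωB97M-V/def2-TZVP//B3LYP-D3(BJ)/def2-SVP in the gas phase. On the height, the blind forecast of 42.0 kcal/mol for the barrier in electronic energy above the minimum at the reactant end of the path at B3LYP-D3(BJ)/def2-SVP in the gas phase came out 8.8 kcal/mol too low. On the place of the top, the blind forecast that the transition state would be late holds: judged by how far the bond changes have come, the transition state is late. On the course of the path, the forecast that the path would run in one stage holds: the path has a single stage.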